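What happens to the atoms in this step, and how high is its barrier?

Let us read the groups on the reacting atoms off the drawing: `C=[C:2](C)[N+:5](=C)/C(N)=[C-:7]/C>>C=[C:2](C)/[C:7](C)=C(/N)[N:5]=C`.

The bonds that change in this step: a carbon-carbon bond forms and a carbon-nitrogen bond breaks; the members of its class, steps that start from one molecule, drawn from a public data set and recomputed here, share this pattern. The class takes in which changing bonds share an atom and leaves out all else in a structure; in size the members go up to 10 non-hydrogen atoms.

Both changing bonds share C2. In the reactant, C2 carries a methylene group through a double bond and a methyl group, and its third neighbour is N5. N5 bears the formal positive charge. Besides C2, it holds a second methylene group through a double bond and a single bond to an unlabelled carbon. That carbon carries an amino group and a double bond to C7. C7 bears the formal negative charge and a methyl group, and it has no hydrogen. The reactant is one open-chain molecule that holds both formal charges, and a single carbon links the charged atoms N5 and C7.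

In this step the C7-C2 bond forms and the C2-N5 bond breaks. The product is a neutral molecule: C2 now bears C7 in place of N5, C7 now bears C2 and has lost its formal charge, and N5 is a neutral nitrogen with two carbon neighbours.

The two barriers are taken from the minimum at the reactant end of the path; one level serves throughout, B3LYP-D3(BJ)/def2-SVP in the gas phase, for geometries and harmonic frequencies too; in this class one molecule passes through the saddle point. Vibrations keep half a quantum each even at absolute zero: the zero-point energy; its change on the way to the saddle point goes into the barrier. This step's barrier: 11.0 kcal/mol in electronic energy, 9.6 kcal/mol with zero-point energy; the correction is -1.4 kcal/mol. 135 steps counted for the class: a median correction of -1.7 kcal/mol, four in five between -2.8 kcal/mol and -1.0 kcal/mol; this step's correction lies inside that range. Taking 1.7 kcal/mol off the electronic barrier of each of these steps gave the one with zero-point energy to within 1.1 kcal/mol in at least four cases in five: the margin to keep. For this step the median correction gives 9.3 kcal/mol, the computed barrier 9.6 kcal/mol: a gap of 0.3 kcal/mol, inside the margin.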